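`O=[N+]([O-])[C:4]([CH2:3][CH2:6][CH:8]=[CH2:5])=[CH2:1]`

One bond has to be made and one has to be broken: C5-C1 forms and C6-C3 breaks. The starting molecule, `O=[N+]([O-])[C:4]([CH2:3][CH2:6][CH:8]=[CH2:5])=[CH2:1]`, carries a nitro group on C4. C4 is doubly bonded to the methylene end C1 and singly bonded to C3. From C3 the chain runs through C6 to C8, and C8 is doubly bonded to the terminal carbon C5.

What happens to the two double bonds? As drawn, C4-C1 drops to a single bond and C3-C4 rises to a double bond. On the other arm, C5-C8 drops to a single bond and C8-C6 rises to a double bond. The result is `O=[N+]([O-])[C:4](=[CH2:3])[CH2:1][CH2:5][CH:8]=[CH2:6]`.

What is the product, once the labels are taken away? Written plainly, the reactant is `C=CCCC(=C)[N+](=O)[O-]` and the product is `C=CCCC(=C)[N+](=O)[O-]`. The nitro group still stands on C4, and only the roles of the carbon atoms around it have been exchanged.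

What shape do the reacting atoms take at the saddle point? C1, C4, C3, C6, C8 and C5 form a ring of six atoms there, and its shape is a boat.

On which footing do the energies stand? For everything below, the level is B3LYP-D3(BJ)/def2-SVP in the gas phase and the energies are given in electronic energy, unless something else is named; a barrier is counted from the reactant at its lowest located minimum. The saddle point and the minima on both sides were optimised at this level, and each of the other levels is a single point on those structures.

How high is the barrier at the level of the geometry, and what do the other levels give for it? According to the calculation, the barrier in electronic energy above the reactant at its lowest located minimum in the gas phase, always with the saddle point and the minima on both sides as optimised at B3LYP-D3(BJ)/def2-SVP, comes to 36.1 kcal/mol at B3LYP-D3(BJ)/def2-SVP, 39.1 kcal/mol at B3LYP/def2-SVP and 42.2 kcal/mol at ωB97X-D/def2-TZVP.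

What is the energy balance of a step that returns the same molecule? At the geometry's own level the computed result is a 0.0 kcal/mol reaction energy in electronic energy between the separate, relaxed molecules of the two sides at B3LYP-D3(BJ)/def2-SVP in the gas phase. The next level in the series yields a 0.0 kcal/mol reaction energy in electronic energy between the separate, relaxed molecules of the two sides at B3LYP/def2-SVP//B3LYP-D3(BJ)/def2-SVP in the gas phase. The third level has a 0.0 kcal/mol reaction energy in electronic energy between the separate, relaxed molecules of the two sides at ωB97X-D/def2-TZVP//B3LYP-D3(BJ)/def2-SVP in the gas phase.

What does the dispersion term do to the barrier? Here, at B3LYP-D3(BJ)/def2-SVP, in electronic energy, the D3(BJ) dispersion term lowers the barrier, counted from the reactant at its lowest located minimum, by 3.0 kcal/mol.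

How does the remaining level stand against the level of the geometry? For this saddle point, going from B3LYP-D3(BJ)/def2-SVP to ωB97X-D/def2-TZVP//B3LYP-D3(BJ)/def2-SVP, in electronic energy in the gas phase, raises the barrier, counted from the reactant at its lowest located minimum, by 6.1 kcal/mol.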